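Look at what sits on the reacting atoms in `C/[CH:2]=[N+:8](/C)[O-:3].c1ccc(C[C:1]#[CH:9])nc1>>C[C@H:2]1[N:8](C)[O:3][C:1](Cc2ccccn2)=[CH:9]1`. C2 carries a methyl group and one hydrogen, and a double bond ties it to N8. N8 bears a second methyl group and a formal positive charge, and O3 on N8 bears the formal negative charge. In the other molecule, C9 is the terminal alkyne carbon with its hydrogen. C1 is the internal alkyne carbon, and a methylene group links it to a pyridine ring at the position next to the ring nitrogen. What has to change? C2-C9 forms and O3-C1 forms. A ring of five atoms closes: C2, N8, O3, C1 and C9. C2-N8 drops to a single bond, and C9-C1 drops to a double bond. The step drawn here, read from left to right, is a 1,3-dipolar cycloaddition of a nitrone to an alkyne.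

How high should the climb be, judging from the structures alone? The forecaster reasoned that the pyridylmethyl group should act as a weakly donating alkyl substituent. It expected the methyl groups on the nitrone to add little polarisation. The forecaster judged that neither molecule would be activated. The forecaster argued that the bending of the linear alkyne should add to the barrier. The forecaster concluded that such a pair should face a climb above that of an activated alkyne.

And what about the energy released? The forecaster reasoned that two pi bonds should give way to two new sigma bonds. It expected the charge separation of the nitrone to be quenched. It argued that the weak pi bond of the alkyne should make the balance more negative still. It thought that gas-phase electronic energies would accentuate this.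

Unless the sentence names something else, read every energy as electronic energy at ωB97M-V/def2-TZVP on geometries from B3LYP-D3(BJ)/def2-SVP in the gas phase and every barrier as measured from the separated molecules. So how high is the saddle point? The calculation gives a 13.9 kcal/mol barrier at ωB97M-V/def2-TZVP//B3LYP-D3(BJ)/def2-SVP in the gas phase, in electronic energy, above the separated molecules. The blind forecast of 15.0 kcal/mol for the barrier in electronic energy above the separated molecules at ωB97M-V/def2-TZVP//B3LYP-D3(BJ)/def2-SVP in the gas phase turned out 1.1 kcal/mol too high, which counts as a hit.

How far does the barrier move with the method? On the geometries optimised at B3LYP-D3(BJ)/def2-SVP, the saddle point's and those of the minima on both sides, the barrier in electronic energy above the separated molecules in the gas phase comes to 8.0 kcal/mol at B3LYP-D3(BJ)/def2-SVP, 7.3 kcal/mol at B3LYP-D3(BJ)/6-31G(d), 10.3 kcal/mol at M06-2X/6-31G(d), 12.0 kcal/mol at PBE0-D3(BJ)/def2-TZVP and 13.9 kcal/mol at ωB97M-V/def2-TZVP. Now compare each with the level of the geometries. Going from B3LYP-D3(BJ)/def2-SVP to B3LYP-D3(BJ)/6-31G(d)//B3LYP-D3(BJ)/def2-SVP, in electronic energy in the gas phase, moves the barrier, counted from the separated molecules, by 0.7 kcal/mol: the two values count as about the same. Going from B3LYP-D3(BJ)/def2-SVP to M06-2X/6-31G(d)//B3LYP-D3(BJ)/def2-SVP, in electronic energy in the gas phase, raises the barrier, counted from the separated molecules, by 2.3 kcal/mol. Going from B3LYP-D3(BJ)/def2-SVP to PBE0-D3(BJ)/def2-TZVP//B3LYP-D3(BJ)/def2-SVP, in electronic energy in the gas phase, raises the barrier, counted from the separated molecules, by 4.0 kcal/mol.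

Now surround the molecules with a continuum. At B3LYP-D3(BJ)/def2-SVP, in electronic energy, a conductor-like polarizable continuum model of toluene in place of the gas phase raises the barrier, counted from the separated molecules, by 2.5 kcal/mol. At B3LYP-D3(BJ)/def2-SVP, in electronic energy, the SMD (solvation model based on density) continuum model of toluene in place of the gas phase raises the barrier, counted from the separated molecules, by 2.6 kcal/mol. At B3LYP-D3(BJ)/def2-SVP, in electronic energy, a conductor-like polarizable continuum model of acetonitrile in place of the gas phase raises the barrier, counted from the separated molecules, by 4.5 kcal/mol. At B3LYP-D3(BJ)/def2-SVP, in electronic energy, the SMD (solvation model based on density) continuum model of acetonitrile in place of the gas phase raises the barrier, counted from the separated molecules, by 3.9 kcal/mol.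

Where does the step lead? The path has a reaction energy of -43.2 kcal/mol at ωB97M-V/def2-TZVP//B3LYP-D3(BJ)/def2-SVP in the gas phase, in electronic energy, between the minima at the two ends of the path. The same path shows a reaction energy of -40.5 kcal/mol at B3LYP-D3(BJ)/def2-SVP in the gas phase, in electronic energy, between the minima at the two ends of the path. The two sides show a reaction energy of -49.8 kcal/mol at ωB97M-V/def2-TZVP//B3LYP-D3(BJ)/def2-SVP in the gas phase, in electronic energy, between the separate, relaxed molecules of the two sides. On the energy of the whole step, the blind forecast of -41.0 kcal/mol for the reaction energy in electronic energy between the separate, relaxed molecules of the two sides at ωB97M-V/def2-TZVP//B3LYP-D3(BJ)/def2-SVP in the gas phase turned out 8.8 kcal/mol too high.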